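Look at the two rings on the board: `FC(F)[n:8]1[n:6][cH:5][n:2][n:9]1` and `C1COC([n:8]2[n:9][n:2][cH:5][n:6]2)O1`. Each is a ring of five atoms, four nitrogens and one carbon. What differs? Only the group on N8: difluoromethyl in one, 1,3-dioxolan-2-yl in the other. Now take the reaction as drawn: `FC(F)[n:8]1[n:6][cH:5][n:2][n:9]1>>FC(F)[N-:8][N+:6]#[CH:5].[N:2]#[N:9]`. C5-N2 breaks and N8-N9 breaks, dinitrogen leaves with N2 and N9, and N8 ends up with a formal negative charge next to a positive N6. The same two bonds break in the 1,3-dioxolan-2-yl member. So the group you changed sits on an atom that loses a bond.

What would you expect from the structures alone? The forecaster reasoned that the difluoromethyl group would drain density from the ring and raise the reactant. It reasoned that the same group would stabilise the negative charge growing on N8. The forecaster thought the oxygens of the 1,3-dioxolan-2-yl group would be weaker acceptors than fluorine. It expected a ring nitrogen lone pair to spill into the carbon-oxygen antibonding orbitals and stabilise the reactant side. The forecaster reasoned that the charge on N8 would be partly spread across the product, which would keep the effect of the group in bounds. The forecaster expected the difluoromethyl member to have the lower barrier, and it guessed a figure for the gap.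

What follows is electronic energy at ωB97M-V/def2-TZVP on geometries from B3LYP-D3(BJ)/def2-SVP in the gas phase, with each barrier counted from the reactant at its lowest located minimum, wherever nothing else is named. On the direction of the difference, the blind forecast that the difluoromethyl member would have the lower barrier holds: the barrier in electronic energy above the reactant at its lowest located minimum at ωB97M-V/def2-TZVP//B3LYP-D3(BJ)/def2-SVP in the gas phase for the 1,3-dioxolan-2-yl member, 49.4 kcal/mol, is higher than that for the difluoromethyl member, 43.4 kcal/mol. How far apart do the two members sit? The barrier in electronic energy above the reactant at its lowest located minimum at ωB97M-V/def2-TZVP//B3LYP-D3(BJ)/def2-SVP in the gas phase of the 1,3-dioxolan-2-yl member lies 6.0 kcal/mol above that of the difluoromethyl member. As for the width of that gap, the blind forecast of 2.0 kcal/mol for the gap by which the difluoromethyl member would lie below the other, both barriers taken in electronic energy above the reactant at its lowest located minimum at ωB97M-V/def2-TZVP//B3LYP-D3(BJ)/def2-SVP in the gas phase, came out 4.0 kcal/mol too small. One further pair of barriers belongs here: the barrier in electronic energy above the reactant at its lowest located minimum at B3LYP-D3(BJ)/def2-SVP in the gas phase for the 1,3-dioxolan-2-yl member, 42.9 kcal/mol, is higher than that for the difluoromethyl member, 37.8 kcal/mol.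

Now turn to the transition states. The charges are IAO charges and the bond orders are of Wiberg's kind, in the IAO basis, at B3LYP-D3(BJ)/def2-SVP. How far has each path come? The transition state is late in both members, and the two members are about the same in the mean share of their change in bond order that the two breaking bonds have made and the synchronicity, all at the transition state.

Start at N8, where the group sits. The calculation has N8 with a charge of -0.25 e at the transition state of the difluoromethyl member, beside N8 with a charge of -0.23 e at the transition state of the 1,3-dioxolan-2-yl member. Then take C5-N2 at its two ends. The optimised structures give C5 with a charge of -0.04 e at the transition state of the difluoromethyl member and N2 with a charge of -0.02 e. In the same way you read C5 with a charge of -0.06 e at the transition state of the 1,3-dioxolan-2-yl member and N2 with a charge of -0.04 e.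

Where does the step end? The reaction energy in electronic energy between the separate, relaxed molecules of the two sides at ωB97M-V/def2-TZVP//B3LYP-D3(BJ)/def2-SVP in the gas phase for the difluoromethyl member, 16.3 kcal/mol, is lower than that for the 1,3-dioxolan-2-yl member, 23.2 kcal/mol.

Now look along N8-N9 to its far end. The charge on N9 at the transition state of the 1,3-dioxolan-2-yl member, -0.06 e, is more negative than that at the transition state of the difluoromethyl member, -0.01 e. Does the charge on N9 go along with the barrier here?

In this pair the lower barrier in electronic energy above the reactant at its lowest located minimum at ωB97M-V/def2-TZVP//B3LYP-D3(BJ)/def2-SVP in the gas phase goes with the less negative charge on N9 at the transition state.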